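`[H]/N=C\[CH:3]=[CH:7]/[C:4](C)=[C:8]=O`

I start with the ring of reacting atoms: C3, C7, C4 and C8, four of them at the saddle point. The open chain is `[H]/N=C\[CH:3]=[CH:7]/[C:4](C)=[C:8]=O`. I read it atom by atom. C3 carries the imine arm and is double-bonded to C7. C7 is single-bonded to C4. C4 bears the methyl group and is double-bonded to C8. C8 is the ketene carbon, double-bonded to oxygen as well.

Now the product, `[H]/N=C\[CH:3]1[C:8](=O)[C:4](C)=[CH:7]1`. C3-C8 forms, so a ring closes. C4-C8 drops to a single bond. C4-C7 rises to a double bond. C7-C3 drops to a single bond. The carbonyl oxygen stays on C8, the methyl group stays on C4, and the imine arm is left as it was. I commit to that: one new bond, three shifted ones, a cyclobutenone at the end.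

Next I need energies, and with them a convention. Here energies are given in electronic energy at B3LYP-D3(BJ)/def2-SVP in the gas phase, unless something else is named, and a barrier is counted from the minimum at the reactant end of the path. The saddle point and the minima on both sides were optimised at B3LYP-D3(BJ)/def2-SVP; each further level is a single point on those structures.

How high is the climb at the geometry's own level? How does the number move at the other two levels? On which side of zero does the reaction energy land at each?

The barrier comes up now, and keeping the structures of the saddle point and of the minima on both sides as B3LYP-D3(BJ)/def2-SVP gave them, the barrier in electronic energy above the minimum at the reactant end of the path in the gas phase is 24.9 kcal/mol at B3LYP-D3(BJ)/def2-SVP, 27.0 kcal/mol at M06-2X/def2-TZVP and 25.3 kcal/mol at ωB97M-V/def2-TZVP.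

I take the levels one by one. For the next level, going from B3LYP-D3(BJ)/def2-SVP to M06-2X/def2-TZVP//B3LYP-D3(BJ)/def2-SVP, in electronic energy in the gas phase, raises the barrier, counted from the minimum at the reactant end of the path, by 2.1 kcal/mol. For the remaining one, going from B3LYP-D3(BJ)/def2-SVP to ωB97M-V/def2-TZVP//B3LYP-D3(BJ)/def2-SVP, in electronic energy in the gas phase, moves the barrier, counted from the minimum at the reactant end of the path, by 0.4 kcal/mol, which counts as about the same.

Now the two ends of the path. At the geometry's own level the ring closure has a 0.8 kcal/mol reaction energy in electronic energy between the minima at the two ends of the path at B3LYP-D3(BJ)/def2-SVP in the gas phase. The next single points yield a -0.3 kcal/mol reaction energy in electronic energy between the minima at the two ends of the path at M06-2X/def2-TZVP//B3LYP-D3(BJ)/def2-SVP in the gas phase. The remaining single points yield a -3.1 kcal/mol reaction energy in electronic energy between the minima at the two ends of the path at ωB97M-V/def2-TZVP//B3LYP-D3(BJ)/def2-SVP in the gas phase.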